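`O=[N+]([O-])[C@H:8]([CH2:9][CH:4]=[CH2:1])[CH:3]=[CH2:5]`

Six carbon atoms make up the ring in which the bonds change: C1, C4, C9, C8, C3 and C5. In the reactant `O=[N+]([O-])[C@H:8]([CH2:9][CH:4]=[CH2:1])[CH:3]=[CH2:5]` they stand as an open chain. C8 carries the nitro group and holds two arms, the allyl arm through C9 and the vinyl arm through C3. The two ends of the chain, C1 and C5, are both methylene ends of double bonds and share no bond yet.

What has to happen to reach `O=[N+]([O-])/[CH:8]=[CH:3]/[CH2:5][CH2:1][CH:4]=[CH2:9]`? C1-C5 forms and C9-C8 breaks. Around them the double bonds change places. C1-C4 drops to a single bond and C4-C9 rises to a double bond. C3-C5 drops to a single bond and C8-C3 rises to a double bond. The nitro group stays on C8, which in the product is one end of a double bond.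

What shape does the saddle point take? At the saddle point the reacting atoms form a ring of six atoms, and this ring is a chair. The saddle point and the minima on both sides were optimised at B3LYP-D3(BJ)/def2-SVP in the gas phase; the other levels are single points on those structures.

How high is the climb, and how does its size depend on the level that is asked? An energy needs its convention, which is this: energies are given in electronic energy at B3LYP-D3(BJ)/def2-SVP in the gas phase, unless something else is named, and a barrier is counted from the reactant at its lowest located minimum.

What does a change of basis set do, with the dispersion term left off? Here, in electronic energy in the gas phase, the change from B3LYP-D3(BJ)/def2-SVP to B3LYP/6-31G(d)//B3LYP-D3(BJ)/def2-SVP raises the barrier, counted from the reactant at its lowest located minimum, by 1.3 kcal/mol.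

What comes of the next level, which has another name in both of its parts? For this saddle point, in electronic energy in the gas phase, the change from B3LYP-D3(BJ)/def2-SVP to PBE0-D3(BJ)/def2-TZVP//B3LYP-D3(BJ)/def2-SVP moves the barrier, counted from the reactant at its lowest located minimum, by 0.9 kcal/mol, which counts as about the same.

And the last level of the set? The calculation finds that in electronic energy in the gas phase, the change from B3LYP-D3(BJ)/def2-SVP to ωB97M-V/def2-TZVP//B3LYP-D3(BJ)/def2-SVP raises the barrier, counted from the reactant at its lowest located minimum, by 7.0 kcal/mol.

Which barriers stand behind these shifts? In the same order of levels, keeping the structures of the saddle point and of the minima on both sides as B3LYP-D3(BJ)/def2-SVP gave them, the barrier in electronic energy above the reactant at its lowest located minimum in the gas phase is 30.6 kcal/mol at B3LYP-D3(BJ)/def2-SVP, 31.9 kcal/mol at B3LYP/6-31G(d), 31.6 kcal/mol at PBE0-D3(BJ)/def2-TZVP and 37.7 kcal/mol at ωB97M-V/def2-TZVP.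

Where does the product lie against the reactant? The geometry's own level yields a reaction energy of -0.3 kcal/mol in electronic energy between the separate, relaxed molecules of the two sides at B3LYP-D3(BJ)/def2-SVP in the gas phase. The single points of the second level come to a reaction energy of -2.1 kcal/mol in electronic energy between the separate, relaxed molecules of the two sides at B3LYP/6-31G(d)//B3LYP-D3(BJ)/def2-SVP in the gas phase. Next stands a reaction energy of -1.0 kcal/mol in electronic energy between the separate, relaxed molecules of the two sides at PBE0-D3(BJ)/def2-TZVP//B3LYP-D3(BJ)/def2-SVP in the gas phase. The last of the four levels has a reaction energy of 0.8 kcal/mol in electronic energy between the separate, relaxed molecules of the two sides at ωB97M-V/def2-TZVP//B3LYP-D3(BJ)/def2-SVP in the gas phase.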